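Look first at what is drawn: `C=C/[CH:1]=[N+:3](\C)[CH2-:5].C1CC1[C:7]#[CH:4]>>C=C[C@@H:1]1[N:3](C)[CH2:5][CH:4]=[C:7]1C1CC1`. In `C=C/[CH:1]=[N+:3](\C)[CH2-:5]` a vinyl group sits on C1 and a methyl group on N3, while C5 is a plain methylene end. The partner `C1CC1[C:7]#[CH:4]` has a cyclopropyl group on C7 and a hydrogen on C4. Which bonds must form? Two of them, C1-C7 and C5-C4, and they close a ring of five atoms.

Now make the one change. Put a methyl group on C1 in place of the vinyl group and you have `C/[N+:3]([CH2-:5])=[CH:1]\C`, with the same partner. Where does that change sit? On C1, an atom that gains a bond. Call the two the vinyl member and the methyl member.

What would you expect from the structures alone? The forecaster reasoned that the vinyl group would conjugate with the dipole and spread its negative charge onto the extra double bond. It reasoned that the reactant should be more stable for it. The forecaster expected that this delocalization would be largely given up once C1 bonds to C7. The forecaster thought that a methyl group would perturb the dipole only slightly. The forecaster concluded that the methyl member would have the lower barrier by a definite gap, and it guessed a figure for that gap.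

What follows is electronic energy at ωB97M-V/def2-TZVP on geometries from B3LYP-D3(BJ)/def2-SVP in the gas phase, with each barrier counted from the separated molecules, wherever nothing else is named. On the direction of the effect, the blind forecast that the methyl member would have the lower barrier holds: the barrier in electronic energy above the separated molecules at ωB97M-V/def2-TZVP//B3LYP-D3(BJ)/def2-SVP in the gas phase for the vinyl member, 0.5 kcal/mol, is higher than that for the methyl member, -1.0 kcal/mol. The barrier in electronic energy above the separated molecules at ωB97M-V/def2-TZVP//B3LYP-D3(BJ)/def2-SVP in the gas phase of the methyl member lies 1.5 kcal/mol below that of the vinyl member. And the size of that gap? The blind forecast of 2.0 kcal/mol for the gap by which the methyl member would lie below the other, both barriers taken in electronic energy above the separated molecules at ωB97M-V/def2-TZVP//B3LYP-D3(BJ)/def2-SVP in the gas phase, came out 0.5 kcal/mol too large, which counts as a hit. Next, see where each step ends: the reaction energy in electronic energy between the separate, relaxed molecules of the two sides at ωB97M-V/def2-TZVP//B3LYP-D3(BJ)/def2-SVP in the gas phase for the vinyl member, -83.2 kcal/mol, is higher than that for the methyl member, -91.4 kcal/mol.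

Now go to the transition states and take the bonds one at a time. The charges are IAO charges and the bond orders are of Wiberg's kind, in the IAO basis, at B3LYP-D3(BJ)/def2-SVP. The transition state is early in both members. Start at C1, the atom that carries the changed group, with its new bond to C7. The two members are about the same in the share of its change in bond order that C1-C7 has made, the charge on C1, the charge on C7 and the charge on C4, all at the transition state. What about the other new bond, C5-C4, at the methylene end? The share of its change in bond order that C5-C4 has made at the transition state of the methyl member, 17%, is smaller than that at the transition state of the vinyl member, 24%. C5-C4 and C1-C7 are about equally far along at the transition state of the methyl member. Look at the atom C5 itself, then. The charge on C5 at the transition state of the methyl member, -0.33 e, is more negative than that at the transition state of the vinyl member, -0.26 e. Does the charge on C5 go along with the barrier in this pair? In this pair the lower barrier in electronic energy above the separated molecules at ωB97M-V/def2-TZVP//B3LYP-D3(BJ)/def2-SVP in the gas phase goes with the more negative charge on C5 at the transition state.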